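In `FC(F)[CH2:1][C:8][Cl:2]>>FC(F)/[CH:1]=[CH:8]\[Cl:2]`, a chlorine sits on the carbene carbon C8, and a difluoromethyl group sits on the neighbouring carbon C1. The step drawn here, read from left to right, is a 1,2-shift of hydrogen in a singlet carbene. The reactant is a three-carbon chain whose end carbon C8 bears no hydrogen, and C1 next to it bears two, H1 among them. The product is an open-chain alkene with one hydrogen on C1 and one on C8. H1 is the atom that changes place: the H1-C1 bond breaks and the new H1-C8 bond forms. C8 has two atoms bonded to it in the carbene and three in the alkene, the added one being the former H1. The C1-C8 bond, single in the carbene, rises to a double bond. As drawn, the product has the chlorine and the difluoromethyl group on the same side of that double bond. Everything here is at B3LYP-D3(BJ)/def2-SVP in the gas phase, the geometries and harmonic frequencies too; a reaction energy here is the product side's energy less the reactant side's, taken between the reactant and the product, each at its lowest located minimum; throughout this class one molecule becomes another. The correction of this step is +1.6 kcal/mol: its reaction energy is -60.9 kcal/mol in electronic energy and -59.3 kcal/mol with zero-point energy. Zero-point energy is what vibrations hold even at absolute zero; as many molecules leave as entered, and what changes is how stiff the vibrations are. Over 14,077 computed steps of every class in which one molecule becomes another (up to 26 non-hydrogen atoms), the corrections have their median at 0.0 kcal/mol; -0.9 kcal/mol to +1.8 kcal/mol holds four in five; for any such step of a class not counted here the electronic reaction energy stands as the estimate; margin 1.8 kcal/mol. In this one class 117 steps are counted: median correction +1.6 kcal/mol, four fifths of them between +0.8 kcal/mol and +2.0 kcal/mol; this step lies inside that range. With the class known, add 1.6 kcal/mol to a further step's electronic reaction energy to get the one with zero-point energy, with a margin of 0.8 kcal/mol, that range's farthest reach from its median; the two margins come from how far the corrections scatter; the error of the level itself is in neither. Worked on this step, the rule by the count of molecules keeps -60.9 kcal/mol; computed: -59.3 kcal/mol; 1.6 kcal/mol apart, inside the count's margin of 1.8 kcal/mol. With the class's median, -60.9 kcal/mol plus 1.6 kcal/mol, the estimate for this step, -59.3 kcal/mol, meets the computed value to the tenth; here the class's rule comes nearer.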